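`C/[N:6]=[C:5](\C)[O:1][C:9](=O)c1ccc([N+](=O)[O-])cc1>>C[N:6]([C:5](C)=[O:1])[C:9](=O)c1ccc([N+](=O)[O-])cc1`

`COc1ccc([C:9](=O)[O:1]/[C:5](C)=[N:6]/C)cc1>>COc1ccc([C:9](=O)[N:6](C)[C:5](C)=[O:1])cc1`

Taken from left to right as drawn, the one reaction is a Mumm rearrangement and so is the other.

A single group separates the two reactions: the 4-nitrophenyl member has a nitro group where the 4-methoxyphenyl member has a methoxy group, each a substituent of a benzene ring. On the left-hand side of each reaction stands one molecule. In it, C5 bears a methyl group, a double bond to N6 and a single bond to O1; N6 bears a methyl group of its own; O1 links C5 to C9, and C9 is a carbonyl carbon that carries the benzene ring. On the right-hand side stands one molecule again, an isomer of the first, built around N6: this nitrogen bears three carbon substituents, namely its methyl group, the acetyl group that contains C5 and the aroyl group that contains C9. In both reactions, N6-C9 forms and O1-C9 breaks. C5-O1 rises to a double bond, and C5-N6 drops to a single bond. On both sides the nitro or methoxy group is bonded to the ring carbon opposite the one attached to C9, so that the ring separates it from the atoms whose bonds change.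

The structures of reactants and products were optimised once, at B3LYP-D3(BJ)/def2-SVP, and their harmonic frequencies come from that level too; two reaction energies within 1.0 kcal/mol of each other are too close to call; otherwise the more negative one is named as the lower; neither the level nor the medium changes: each number is a reaction energy at B3LYP-D3(BJ)/def2-SVP in the gas phase; both reaction energies are defined alike: the difference between the reactant and the product, each at its lowest located minimum, with the left-hand side subtracted; each free energy is that of ideal gases at 1 atm and 298.15 K. In electronic energy the reaction energy of the 4-nitrophenyl member is -14.3 kcal/mol and that of the 4-methoxyphenyl member -15.8 kcal/mol, so that the 4-methoxyphenyl member lies 1.5 kcal/mol lower. The 4-nitrophenyl member has a reaction energy of -12.9 kcal/mol in free energy, the 4-methoxyphenyl member one of -14.0 kcal/mol; the two differ by 1.1 kcal/mol, with the 4-methoxyphenyl member the lower. The difference, the 4-methoxyphenyl member's reaction energy less the 4-nitrophenyl member's, is itself a reaction energy: that of a formal exchange, the 4-methoxyphenyl member's reaction run forwards and the 4-nitrophenyl member's run backwards. Between electronic energy and free energy the shifts in reaction energy are +1.4 kcal/mol for the 4-nitrophenyl member, +1.8 kcal/mol for the 4-methoxyphenyl member; the difference between the two changes by 0.4 kcal/mol, from -1.5 kcal/mol to -1.1 kcal/mol. Within the class (136 counted pairs from 109 reactions), one reaction energy shifts by 1.6 kcal/mol and a pair's difference by 0.6 kcal/mol (median sizes); in eight pairs out of ten the difference changes by 1.0 kcal/mol at most; a lower member is named in electronic energy in 96 pairs; in free energy that member stays lower in 91, gives way in none, and the call is too close in 5; this pair was itself counted. If the pair is a new one of this class, take the difference in free energy to be its value in electronic energy: within 1.0 kcal/mol of that value eight times out of ten; the lower member stays the lower in 91 of 96 pairs that can be ranked; one reaction energy alone shifts by 1.6 kcal/mol in the median, at least double the 0.6 kcal/mol of a difference; the 1.0 kcal/mol reflects how the differences scatter, not how accurate the harmonic treatment is. The rule, applied to this pair, misses by 0.4 kcal/mol, within the 1.0 kcal/mol allowed; the 4-methoxyphenyl member stays the lower member, in electronic energy and in free energy.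

How often such an estimate holds was counted on some computed cases of the class; for further cases it may hold less often.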